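`O=[c:9]1[o:4][n:1][c:5](-[c:8]2ccccc2C(F)F)[o:7]1`

The ring carbon C5 bears an aryl group, attached through C8, and the aromatic carbon next to C8 carries a difluoromethyl group, as the drawn step displays: `O=[c:9]1[o:4][n:1][c:5](-[c:8]2ccccc2C(F)F)[o:7]1>>O=[C:9]=[O:4].FC(F)c1cccc[c:8]1[N:1]=[C:5]=[O:7]`. The step drawn here, read from left to right, is a loss of carbon dioxide from a dioxazolone to an isocyanate (the Lossen type).

The reactant, `O=[c:9]1[o:4][n:1][c:5](-[c:8]2ccccc2C(F)F)[o:7]1`, holds a five-membered ring whose atoms run C9, O4, N1, C5, O7 and close back onto C9. C9 is a carbonyl carbon: besides its exocyclic oxygen, it is bonded to the two ring oxygens, O4 and O7. The ring atom O4 thus links C9 to N1, and O7 links C9 to C5. None of the atoms C5, C9 and N1 bears a hydrogen. The product side holds two molecules. One is carbon dioxide, `O=[C:9]=[O:4]`, made up of C9, O4 and the former exocyclic oxygen. The other is the aryl isocyanate `[O:7]=[C:5]=[N:1][c:8]1ccccc1C(F)F`, in which N1 stands on C8 and C5 lies between N1 and O7. One new bond appears on the product side: C8-N1 forms. Three bonds of the reactant are gone: C8-C5, N1-O4 and C9-O7 all break. C8 passes from C5 to N1, and at N1 the aryl carbon takes the place of O4. C5-O7 rises to a double bond in the isocyanate, and O4-C9 rises to a double bond in carbon dioxide.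

The energies are electronic, in the gas phase; reaction energies are differences between the separate, relaxed molecules of the two sides; both levels are run on one set of geometries, from B3LYP-D3(BJ)/def2-SVP. The reaction energy of this step is -43.4 kcal/mol at B3LYP-D3(BJ)/def2-SVP, -40.2 kcal/mol at ωB97M-V/def2-TZVP: the reaction energy shifts by +3.2 kcal/mol. Among the 256 steps counted for this class, the shift has its median at +3.1 kcal/mol; +2.8 kcal/mol to +3.5 kcal/mol holds eight of ten; this step, one of those counted, lies inside that span. For a further step in this class, its reaction energy at B3LYP-D3(BJ)/def2-SVP plus 3.1 kcal/mol stands for the one at ωB97M-V/def2-TZVP, allowing 0.4 kcal/mol, that span's farthest reach from its median; what the margin covers is the shift's spread among the counted steps, not the error of either level. Worked on this step, -43.4 kcal/mol plus 3.1 kcal/mol makes -40.3 kcal/mol; at ωB97M-V/def2-TZVP the calculation gives -40.2 kcal/mol; 0.1 kcal/mol apart, inside the margin.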